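`C[N+:5](C)(C)[N-:8][C:3](=[O:6])[c:2]1ccccn1`

I begin with the atoms as drawn. N5 carries three methyl groups and a formal positive charge. N8 is bound to it and carries a formal negative charge. C3 is a carbonyl carbon with O6 on it, and it links N8 to C2. C2 is a pyridine ring carbon, right next to the ring nitrogen. I write the whole step down: `C[N+:5](C)(C)[N-:8][C:3](=[O:6])[c:2]1ccccn1>>C[N:5](C)C.c1cc[c:2]([N:8]=[C:3]=[O:6])nc1`.

As drawn, from left to right, this step is a Curtius-type rearrangement of an N-acyl aminimide, the carbon group passing from the acyl carbon to nitrogen as the tertiary amine leaves.

I read the changes off the drawing. C2-N8 forms, C2-C3 breaks and N8-N5 breaks. C3-N8 rises to a double bond. I commit to that picture and ask how hard it is.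

The forecaster reasoned that trimethylamine should leave easily as a neutral molecule. It judged the bond between a cationic and an anionic nitrogen to be weak. It thought the ring nitrogen beside C2 would make the migrating carbon somewhat less nucleophilic and add slightly to the barrier. It expected the carbonyl oxygen to help by releasing charge into the new cumulated bonds. For the energy of the whole step, the forecaster reasoned that charge separation would destabilize the reactant. It argued that the new carbon-nitrogen bond and the new pi bond would more than repay the broken bonds.

Now I need an energy. Energies are given in electronic energy at ωB97M-V/def2-TZVP//B3LYP-D3(BJ)/def2-SVP in the gas phase, unless something else is named, and a barrier is counted from the reactant at its lowest located minimum.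

I go to the saddle point. The calculation gives a 36.4 kcal/mol barrier in electronic energy above the reactant at its lowest located minimum at ωB97M-V/def2-TZVP//B3LYP-D3(BJ)/def2-SVP in the gas phase.

The blind forecast of 31.0 kcal/mol for the barrier in electronic energy above the reactant at its lowest located minimum at ωB97M-V/def2-TZVP//B3LYP-D3(BJ)/def2-SVP in the gas phase came out 5.4 kcal/mol too low.

I keep the geometries and change only the level. The barrier in electronic energy above the reactant at its lowest located minimum in the gas phase, always with the saddle point and the minima on both sides as optimised at B3LYP-D3(BJ)/def2-SVP, comes to 32.3 kcal/mol at B3LYP-D3(BJ)/def2-SVP, 38.7 kcal/mol at M06-2X/6-31G(d), 37.2 kcal/mol at M06-2X/def2-TZVP, 34.6 kcal/mol at ωB97X-D/def2-TZVP and 36.4 kcal/mol at ωB97M-V/def2-TZVP.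

I measure each shift from the level that made the geometries. In electronic energy in the gas phase, the change from B3LYP-D3(BJ)/def2-SVP to M06-2X/6-31G(d)//B3LYP-D3(BJ)/def2-SVP raises the barrier, counted from the reactant at its lowest located minimum, by 6.4 kcal/mol. Next, in electronic energy in the gas phase, the change from B3LYP-D3(BJ)/def2-SVP to M06-2X/def2-TZVP//B3LYP-D3(BJ)/def2-SVP raises the barrier, counted from the reactant at its lowest located minimum, by 4.9 kcal/mol. Then, in electronic energy in the gas phase, the change from B3LYP-D3(BJ)/def2-SVP to ωB97X-D/def2-TZVP//B3LYP-D3(BJ)/def2-SVP raises the barrier, counted from the reactant at its lowest located minimum, by 2.3 kcal/mol.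

Where does the step lead? In the calculation, the step has a reaction energy of -30.4 kcal/mol in electronic energy between the minima at the two ends of the path at ωB97M-V/def2-TZVP//B3LYP-D3(BJ)/def2-SVP in the gas phase. It also yields a reaction energy of -35.4 kcal/mol in electronic energy between the minima at the two ends of the path at B3LYP-D3(BJ)/def2-SVP in the gas phase. The last computed value is a reaction energy of -22.5 kcal/mol in electronic energy between the separate, relaxed molecules of the two sides at ωB97M-V/def2-TZVP//B3LYP-D3(BJ)/def2-SVP in the gas phase.

The blind forecast of -14.0 kcal/mol for the reaction energy in electronic energy between the separate, relaxed molecules of the two sides at ωB97M-V/def2-TZVP//B3LYP-D3(BJ)/def2-SVP in the gas phase came out 8.5 kcal/mol too high.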